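`[CH2:5]=[O+:9][O-:4].O=C[C:1](Br)=[CH2:8]`

Bromine and an aldehyde group both sit on C1 of the alkene in `[CH2:5]=[O+:9][O-:4].O=C[C:1](Br)=[CH2:8]>>O=C[C@@:1]1(Br)[CH2:5][O:9][O:4][CH2:8]1`, and C8, the other alkene carbon, is a bare methylene end. C1 carries no hydrogen. The carbon-oxygen double bond of the aldehyde group and the C1-C8 double bond are separated by one single bond. The other partner, `[CH2:5]=[O+:9][O-:4]`, is an open chain of three atoms: C5, a methylene carbon, is doubly bonded to O9, which carries a formal positive charge, and O9 is singly bonded to the terminal O4, which carries a formal negative charge. The ends of this chain are C5 and O4, and the ends of the alkene double bond are C1 and C8. Which end meets which? The drawn product `O=C[C@@:1]1(Br)[CH2:5][O:9][O:4][CH2:8]1` settles it: C5 is bonded to C1, and O4 is bonded to C8. Two bonds thus form, C5-C1 and O4-C8. In the same step C5-O9 drops to a single bond, and C1-C8 drops to a single bond. The two oxygens remain joined by their single bond, and neither carries a formal charge in the product. The product ring has five members: three carbons and two adjacent oxygens. Each of its two methylene groups lies between the ring carbon that bears bromine and the aldehyde group and one of the two peroxide oxygens. Bromine and the aldehyde group stay on C1 unchanged as drawn. The transition state of this step has the endo shape, with the aldehyde's carbonyl group s-cis to the C1-C8 double bond. What remains is the height of the barrier to this one step.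

No structure was relaxed in a solvent: each number there rests on single points at the gas-phase geometries and is set against the gas phase; energies are electronic, at B3LYP-D3(BJ)/def2-SVP, the barrier counted from the complex of the two partners; 0.5 kcal/mol or less counts as about the same. The calculation gives this step a barrier of 0.1 kcal/mol in the gas phase. The conductor-like model raises the barrier by 0.2 kcal/mol in acetonitrile and leaves it unchanged to the tenth of a kcal/mol in toluene: both count as about the same as in the gas phase. SMD leaves the barrier unchanged to the tenth of a kcal/mol in acetonitrile and lowers it by 0.1 kcal/mol in toluene: both count as about the same as in the gas phase. The conductor-like model and SMD lie within 0.5 kcal/mol of each other in the barrier, for each solvent. Charges are IAO charges. The labelled atoms are C5, O9 and O4 of the three-atom chain and C1 and C8 of the alkene: C5-C1 and O4-C8 form, and C5-O9 and C1-C8 each drop to a single bond. At the transition state the labelled atoms bear about as much charge, signs aside, as at the reactant end of the path. Of every 100 steps computed alike whose labelled atoms bear about as much charge, signs aside, at the transition state, acetonitrile in the conductor-like model lowers the barrier in 51, leaves it about the same in 33 and raises it in 16: this step is one of the 33 with about the same barrier; in SMD acetonitrile leaves this step's barrier about the same.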